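Which bonds are made and broken in `C1CN(C(=O)[C:4](=[CH2:9])C)C(N1C(/C=C/c1ccc(cc1)F)=O)=O.C[C:3](C)C>>c1cc(ccc1F)/C=C/C(N1C(N(C([C:4]([CH2:9][C:3](C)(C)C)C)=O)CC1)=O)=O`? C9-C3 forms and no bond breaks. C9-C4, drawn double in the substrate, turns into a single bond.

As drawn, the step is an addition of a carbon radical to the methylene end of an alkene that bears a carbonyl group.

What is attached to the reacting atoms? C3 bears three methyl groups. C9 bears two hydrogens. C4 bears a methyl group and a carbonyl group whose carbon is bonded to a ring nitrogen. That nitrogen belongs to a five-membered ring that also holds a second nitrogen and a ring carbonyl group. The second nitrogen carries an acyl group with a carbon-carbon double bond and a fluorophenyl ring, and this part is drawn unchanged on both sides.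

Where is the radical site in each drawing? In the tert-butyl radical it is C3. In the product it is C4, and C3 is bonded to C9.

How long are the two bonds at the transition state? The saddle point has C9-C3 of length 2.39 Å at the transition state and a C9-C4 distance of 1.35 Å at the saddle. Beside these stands a C9-C4 distance of 1.33 Å at the path's start. The other side of this step has C9-C3 of length 1.55 Å at the path's end and a C9-C4 distance of 1.49 Å in the path's last minimum.

How high does the barrier lie, and where does the step finish in energy? For the energies, the zero is the partners' complex, with gas-phase free energy (Grimme's treatment of low modes, 298 K, 1 atm). The neural network potential OrbMol v2 supplied energies and geometries. The calculation finds a barrier that comes to 4.7 kcal/mol. The step as a whole carries a -23.9 kcal/mol reaction energy between the two end minima. Just one starting conformer and arrangement of the partners was followed. The potential stands in for ωB97M-V/def2-TZVPD.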